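I start from the drawing: `C[N+:2](=[CH2:7])[N-:8]C(=O)C(F)(F)F.CC[C:3]#[CH:1]>>CC[C:3]1=[CH:1][N:8](C(=O)C(F)(F)F)[N:2](C)[CH2:7]1`. N8 carries a trifluoroacetyl group. N2 carries a methyl group, and C7 is a bare methylene end. On the other molecule C3 carries an ethyl group, and C1 carries one hydrogen. As drawn, from left to right, this step is a 1,3-dipolar cycloaddition of an azomethine imine to an alkyne. Two bonds form, C7-C3 and N8-C1. C7-N2 drops to a single bond. C3-C1 drops to a double bond. The product is a five-membered ring.

What would the climb cost? The forecaster reasoned that the trifluoroacetyl group would pull electron density out of the dipole. It reasoned that the alkyne would donate into the dipole. The forecaster thought the bonds of the alkyne would have to bend out of linearity on the way up. It argued that the acyl group would make the dipole stiffer. The forecaster concluded that the barrier should stand above that of a simple azomethine imine with an activated alkene.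

And the energy of the whole step? The forecaster reasoned that two new sigma bonds would replace pi bonding. It expected conjugation of the ring double bond with the lone pair of N8 and its acyl group to add to that. It expected the lost amide-like delocalization of the dipole to offset some of it.

Now I go to the calculation. The level is ωB97M-V/def2-TZVP//B3LYP-D3(BJ)/def2-SVP in the gas phase, the energies are given in electronic energy and a barrier is counted from the separated molecules, unless something else is named. The calculation gives a 13.5 kcal/mol barrier above the separated molecules, in electronic energy at ωB97M-V/def2-TZVP//B3LYP-D3(BJ)/def2-SVP in the gas phase. On the height of the climb, the blind forecast of 17.0 kcal/mol for the barrier in electronic energy above the separated molecules at ωB97M-V/def2-TZVP//B3LYP-D3(BJ)/def2-SVP in the gas phase lies 3.5 kcal/mol over the calculated value.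

That is the bare electronic energy, and I move on from it one kind at a time. Zero-point energy is the vibrational energy that a molecule keeps even in its lowest state. With that term included, I get a 14.5 kcal/mol barrier above the separated molecules, in electronic energy with zero-point energy at ωB97M-V/def2-TZVP//B3LYP-D3(BJ)/def2-SVP in the gas phase. Enthalpy is next, and the step shows a 14.1 kcal/mol barrier above the separated molecules, in enthalpy at ωB97M-V/def2-TZVP//B3LYP-D3(BJ)/def2-SVP in the gas phase. Then I take free energy, which gives a 27.3 kcal/mol barrier above the separated molecules, in free energy (harmonic, 1 atm) at ωB97M-V/def2-TZVP//B3LYP-D3(BJ)/def2-SVP in the gas phase. Now the treatment of the low modes: I get a 27.8 kcal/mol barrier above the separated molecules, in free energy (low modes after Grimme, 1 atm) at ωB97M-V/def2-TZVP//B3LYP-D3(BJ)/def2-SVP in the gas phase. The standard state remains. Changing it gives a 25.4 kcal/mol barrier above the separated molecules, in free energy (harmonic, 1 M) at ωB97M-V/def2-TZVP//B3LYP-D3(BJ)/def2-SVP in the gas phase. With both changes I land on a 25.9 kcal/mol barrier above the separated molecules, in free energy (low modes after Grimme, 1 M) at ωB97M-V/def2-TZVP//B3LYP-D3(BJ)/def2-SVP in the gas phase.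

I go back to electronic energy, keep the geometries and change the level. Keeping the structures of the saddle point and of the minima on both sides as B3LYP-D3(BJ)/def2-SVP gave them, the barrier in electronic energy above the separated molecules in the gas phase is 7.6 kcal/mol at B3LYP-D3(BJ)/def2-SVP, 14.4 kcal/mol at M06-2X/def2-TZVP, 10.9 kcal/mol at ωB97X-D/def2-SVP, 14.6 kcal/mol at ωB97X-D/def2-TZVP and 13.5 kcal/mol at ωB97M-V/def2-TZVP. I take the shifts one at a time. With B3LYP-D3(BJ)/def2-SVP as the reference, ωB97X-D/def2-SVP//B3LYP-D3(BJ)/def2-SVP gives a barrier, counted from the separated molecules, that is 3.3 kcal/mol higher, in electronic energy in the gas phase. With B3LYP-D3(BJ)/def2-SVP as the reference, ωB97X-D/def2-TZVP//B3LYP-D3(BJ)/def2-SVP gives a barrier, counted from the separated molecules, that is 7.0 kcal/mol higher, in electronic energy in the gas phase. With B3LYP-D3(BJ)/def2-SVP as the reference, M06-2X/def2-TZVP//B3LYP-D3(BJ)/def2-SVP gives a barrier, counted from the separated molecules, that is 6.8 kcal/mol higher, in electronic energy in the gas phase.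

Last I put the climb into a continuum. The barrier, counted from the separated molecules, rises by 3.6 kcal/mol on the way from the gas phase into a conductor-like polarizable continuum model of acetonitrile, at B3LYP-D3(BJ)/def2-SVP, in electronic energy. Its second model comes next: the barrier, counted from the separated molecules, rises by 3.3 kcal/mol on the way from the gas phase into the SMD (solvation model based on density) continuum model of acetonitrile, at B3LYP-D3(BJ)/def2-SVP, in electronic energy. Now the other medium. The barrier, counted from the separated molecules, rises by 2.1 kcal/mol on the way from the gas phase into a conductor-like polarizable continuum model of toluene, at B3LYP-D3(BJ)/def2-SVP, in electronic energy. And its second model: the barrier, counted from the separated molecules, rises by 1.6 kcal/mol on the way from the gas phase into the SMD (solvation model based on density) continuum model of toluene, at B3LYP-D3(BJ)/def2-SVP, in electronic energy.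

I turn to where the step leads. The step shows a -56.7 kcal/mol reaction energy between the minima at the two ends of the path, in electronic energy at ωB97M-V/def2-TZVP//B3LYP-D3(BJ)/def2-SVP in the gas phase. The geometry's level shows a -57.7 kcal/mol reaction energy between the minima at the two ends of the path, in electronic energy at B3LYP-D3(BJ)/def2-SVP in the gas phase. The two sides show a -57.9 kcal/mol reaction energy between the separate, relaxed molecules of the two sides, in electronic energy at ωB97M-V/def2-TZVP//B3LYP-D3(BJ)/def2-SVP in the gas phase. The blind forecast of -47.0 kcal/mol for the reaction energy in electronic energy between the separate, relaxed molecules of the two sides at ωB97M-V/def2-TZVP//B3LYP-D3(BJ)/def2-SVP in the gas phase lies 10.9 kcal/mol over the calculated value.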